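Which bonds have to be made and broken in `CC(C)(C)/[C:3](=[N:2]\C)[N:7]=[N+:1]=[N-:9]>>CC(C)(C)[c:3]1[n:2](C)[n:9][n:1][n:7]1`?

As drawn, from left to right, this step is an azide-tetrazole ring closure.

N2-N9 is the one new bond: the end nitrogen of the azide chain, N9, joins the imine nitrogen, N2. No connection between atoms is lost. In the product drawn with localised double bonds, C3-N7 rises to a double bond, and N2-C3 and N1-N7 each drop to a single bond.

What is the molecule on the left? It is an open chain. C3 is double-bonded to N2 and singly bonded to N7, and N7 heads the azide chain of three nitrogens, N7, N1 and N9. N1 carries a formal positive charge and N9 a formal negative charge.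

What is the molecule on the right? It is neutral, with no formal charges, and it holds a five-membered ring of one carbon and four nitrogens. The ring runs from C3 through N2, N9, N1 and N7 and back to C3.

What sits at the reacting atoms? N2 carries a methyl group, and C3 carries a tert-butyl group. N2 has two neighbours on the left and three on the right; N9 has one on the left and two on the right.

The geometries come from B3LYP-D3(BJ)/def2-SVP and stay the same at both levels; the energies are electronic, in the gas phase; each reaction energy is taken between the reactant and the product, each at its lowest located minimum.

This step's reaction energy is -20.0 kcal/mol at B3LYP/def2-SVP and -20.2 kcal/mol at B3LYP-D3(BJ)/def2-SVP; the shift is -0.2 kcal/mol.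

In this class, with 401 steps counted, the median shift is -0.8 kcal/mol, with eight of ten between -1.2 kcal/mol and -0.3 kcal/mol; this step is among those counted and lies over that span.

With a further step of this class in hand, take 0.8 kcal/mol off the value at B3LYP/def2-SVP, and the result estimates its reaction energy at B3LYP-D3(BJ)/def2-SVP, allowing 0.5 kcal/mol, as far as that span reaches from the median; the margin tells how well the one level can stand in for the other in this class, not how accurate either is.

Applied to this step, the rule turns -20.0 kcal/mol into -20.8 kcal/mol (less 0.8 kcal/mol); the value computed at B3LYP-D3(BJ)/def2-SVP is -20.2 kcal/mol; the difference, 0.6 kcal/mol, is outside the margin.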